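`COC(=O)[C:8](C)=[N+:6]=[N-:5].COC(=O)C[C:9]#[C:7]C`

The diazo carbon C8 of `COC(=O)[C:8](C)=[N+:6]=[N-:5]` carries a methyl group and an ester group, and it is bonded to N6, which is bonded to the end nitrogen N5. The alkyne `C[C:7]#[C:9]CC(=O)OC` has its triple bond between C9 and C7. C7 carries a methyl group. C9 carries a methylene that leads on to a second ester group.

The step as drawn is `COC(=O)[C:8](C)=[N+:6]=[N-:5].COC(=O)C[C:9]#[C:7]C>>COC(=O)C[C:9]1=[C:7](C)[N:5]=[N:6][C@:8]1(C)C(=O)OC`.

The step drawn here, read from left to right, is a 1,3-dipolar cycloaddition of a diazo compound to an alkyne.

What changes in the drawing? C8-C9 forms and N5-C7 forms, so a ring of five atoms closes. C8-N6 drops to a single bond, and C9-C7 drops to a double bond. C8 ends as a ring carbon with its methyl group and its ester group.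

How high should the climb be? From the structures, the ester group on C8 would lower the frontier orbital energies of the dipole and make it relatively electron-poor. The forecaster judged the alkyne to be an essentially unactivated partner. The forecaster reasoned that such a pairing would have no strong polarization to bring the barrier down.

How far down should the step go? The forecaster reasoned that an alkyne pi bond and the weak pi system of the diazo group would be traded for two new sigma bonds and a stable ring. It reasoned, mistakenly, that the ester conjugation on C8 would be lost only partially; C8 ends as a saturated carbon, so that conjugation is lost entirely. The forecaster expected a strongly downhill step.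

How high is the climb in the calculation? Unless something else is named, barriers are counted from the separated molecules and given in electronic energy, in the gas phase, at ωB97M-V/def2-TZVP//B3LYP-D3(BJ)/def2-SVP. The calculation finds a barrier of 16.2 kcal/mol at ωB97M-V/def2-TZVP//B3LYP-D3(BJ)/def2-SVP in the gas phase, in electronic energy, above the separated molecules. The blind forecast of 22.0 kcal/mol for the barrier in electronic energy above the separated molecules at ωB97M-V/def2-TZVP//B3LYP-D3(BJ)/def2-SVP in the gas phase lies 5.8 kcal/mol over the calculated value.

What happens to this barrier as the energy takes on further terms? Zero-point energy is the vibrational energy that a molecule keeps even in the lowest level of each vibration. With that term the saddle point has a barrier of 17.7 kcal/mol at ωB97M-V/def2-TZVP//B3LYP-D3(BJ)/def2-SVP in the gas phase, in electronic energy with zero-point energy, above the separated molecules. Enthalpy then gives a barrier of 16.8 kcal/mol at ωB97M-V/def2-TZVP//B3LYP-D3(BJ)/def2-SVP in the gas phase, in enthalpy, above the separated molecules. The step to free energy brings a barrier of 33.4 kcal/mol at ωB97M-V/def2-TZVP//B3LYP-D3(BJ)/def2-SVP in the gas phase, in free energy (harmonic, 1 atm), above the separated molecules. With the low modes treated after Grimme, the count stands at a barrier of 33.0 kcal/mol at ωB97M-V/def2-TZVP//B3LYP-D3(BJ)/def2-SVP in the gas phase, in free energy (low modes after Grimme, 1 atm), above the separated molecules. For the other standard state, the harmonic treatment comes to a barrier of 31.5 kcal/mol at ωB97M-V/def2-TZVP//B3LYP-D3(BJ)/def2-SVP in the gas phase, in free energy (harmonic, 1 M), above the separated molecules, and the low-mode treatment to a barrier of 31.1 kcal/mol at ωB97M-V/def2-TZVP//B3LYP-D3(BJ)/def2-SVP in the gas phase, in free energy (low modes after Grimme, 1 M), above the separated molecules.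

From where is the climb counted? The two partners can also start from the complex that they form at the reactant end of the path. That zero yields a barrier of 25.1 kcal/mol at ωB97M-V/def2-TZVP//B3LYP-D3(BJ)/def2-SVP in the gas phase, in electronic energy, above the complex of the two partners. In free energy the same zero yields a barrier of 28.8 kcal/mol at ωB97M-V/def2-TZVP//B3LYP-D3(BJ)/def2-SVP in the gas phase, in free energy (harmonic, 1 M), above the complex of the two partners.

Where does the step lead? The step has a reaction energy of -38.3 kcal/mol at B3LYP-D3(BJ)/def2-SVP in the gas phase, in electronic energy, between the minima at the two ends of the path. It has a reaction energy of -43.5 kcal/mol at ωB97M-V/def2-TZVP//B3LYP-D3(BJ)/def2-SVP in the gas phase, in electronic energy, between the minima at the two ends of the path. It also has a reaction energy of -52.4 kcal/mol at ωB97M-V/def2-TZVP//B3LYP-D3(BJ)/def2-SVP in the gas phase, in electronic energy, between the separate, relaxed molecules of the two sides. The blind forecast of -45.0 kcal/mol for the reaction energy in electronic energy between the separate, relaxed molecules of the two sides at ωB97M-V/def2-TZVP//B3LYP-D3(BJ)/def2-SVP in the gas phase lies 7.4 kcal/mol over the calculated value.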